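`c1coc([C@@H:3]2[CH:2]=[CH:8][S:9]2)n1`

Bonds to keep track of: S9-C3, S9-C8, C2-C3 and C8-C2, all in `c1coc([C@@H:3]2[CH:2]=[CH:8][S:9]2)n1>>c1coc(/[CH:3]=[CH:2]/[CH:8]=[S:9])n1`. As drawn, from left to right, this step is a four-electron ring opening of a 2H-thiete. The reactant is a four-membered ring with one sulfur and three carbons. C2 and C8 share the ring's double bond, and each carries one hydrogen. S9 links C8 to C3. C3 is the saturated ring carbon and a stereocentre: it bears one hydrogen and an oxazole ring, attached through the oxazole carbon that stands between oxygen and nitrogen. Note to self, the changes: S9-C3 breaks, which opens the four-membered ring; C2-C3 rises to a double bond; C8-C2 drops to a single bond; S9-C8 rises to a double bond. New in the product, an open-chain thioaldehyde: S9 is terminal, bound to C8 alone, and C3 is now a trigonal carbon in an alkene drawn trans, with the oxazole and the thioaldehyde carbon on opposite sides. The two barriers told here count from the reactant at its lowest located minimum; in this class one molecule passes through the saddle point; all at B3LYP-D3(BJ)/def2-SVP, geometries and harmonic frequencies too, as an ideal gas at 298.15 K and 1 atm. To reach a free energy of activation the electronic barrier is corrected for zero-point energy, for thermal enthalpy and, through minus the temperature times its change, for entropy. This step shows 15.3 kcal/mol as electronic barrier and 14.6 kcal/mol in free energy, hence a correction of -0.7 kcal/mol. Four in five corrections among 106 counted steps of this class fall between -1.9 kcal/mol and -0.5 kcal/mol; the median is -1.2 kcal/mol; the step told here lies inside that range. The rule to carry over: electronic barrier less 1.2 kcal/mol gives the barrier in free energy, within 0.7 kcal/mol for at least four in five counted steps. For this step the median correction gives 14.1 kcal/mol, the computed barrier 14.6 kcal/mol: a gap of 0.5 kcal/mol, inside the margin. On the same geometries the more reliable ωB97M-V/def2-TZVP gives this step an electronic barrier of 24.1 kcal/mol.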